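`CO[c:9]1[cH:3][cH:4]o[cH:1]1.C[CH:7]=[O:5]>>CO[C:9]1=[CH:3][C@H:4]2O[C@@H:1]1[O:5][C@@H:7]2C`

`CO[c:9]1[cH:3][cH:4]o[cH:1]1.C1CC1[CH:7]=[O:5]>>CO[C:9]1=[CH:3][C@H:4]2O[C@@H:1]1[O:5][C@@H:7]2C1CC1`

The pair shown is made of two reactions of a single class: from left to right as drawn, a hetero-Diels-Alder reaction of a diene with a heterodienophile each time.

The single change between the two structures is the group on C7: a methyl group in the methyl member, a cyclopropyl group in the cyclopropyl member. On the left-hand side of each reaction stand two separate molecules: a furan with a methoxy group on C9, and an aldehyde whose carbonyl carbon is C7 and whose carbonyl oxygen is O5. On the right-hand side stands one bicyclic molecule, in which C1 and C4 are bridged by the furan oxygen, by C9 and C3, and by O5 and C7. Two bonds form in each member, C4-C7 and C1-O5, and neither reaction breaks a bond outright. The carbonyl bond C7-O5 drops to a single bond. Drawn with alternating double bonds, the furan ring has double bonds at C4-C3 and C9-C1; each of these drops to a single bond, and C3-C9 rises to a double bond. On each side the changed group stands on an atom whose bonds change: C7, the carbonyl carbon on the left, and on the right the ring carbon bonded to C4 and O5.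

Which member has the lower, that is the more negative, reaction energy is said only for differences above 1.0 kcal/mol; only the level changes; the reaction energies stay electronic and in the gas phase; the structures of reactants and products were optimised once, at B3LYP-D3(BJ)/def2-SVP, and both levels use them; both reaction energies are defined alike: the difference between the separate, relaxed molecules of the two sides, with the left-hand side subtracted.

For the reaction energy at M06-2X/def2-TZVP the calculation returns -2.4 kcal/mol for the methyl member and 1.0 kcal/mol for the cyclopropyl member; the two differ by 3.4 kcal/mol, with the methyl member the lower.

At ωB97M-V/def2-TZVP the reaction energy of the methyl member is -3.6 kcal/mol and that of the cyclopropyl member -0.8 kcal/mol: the methyl member is lower in reaction energy by 2.8 kcal/mol.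

The cyclopropyl member's reaction energy less the methyl member's equals the energy of an exchange on paper, in which the cyclopropyl member's reaction runs forwards and the methyl member's backwards.

On going from M06-2X/def2-TZVP to ωB97M-V/def2-TZVP the reaction energy of the methyl member shifts by -1.2 kcal/mol, the one of the cyclopropyl member by -1.8 kcal/mol: the difference goes from +3.4 kcal/mol to +2.8 kcal/mol, a change of 0.6 kcal/mol.

From 530 reactions of this class 527 pairs were formed and counted: by size, reaction energies shift by 0.7 kcal/mol in the median and differences change by 0.2 kcal/mol; eight in ten differences change by no more than 0.5 kcal/mol; of 373 pairs with a lower member at M06-2X/def2-TZVP, that member is still the lower at ωB97M-V/def2-TZVP in 354, the other one in none, and the call is too close in 19; that count includes this pair.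

Looking ahead to the next pair of this class, carry the difference at M06-2X/def2-TZVP over unchanged; eight times out of ten the difference at ωB97M-V/def2-TZVP lies within 0.5 kcal/mol of that; the lower member stays the lower in 354 of 373 pairs that can be ranked; for a single reaction energy the median shift is 0.7 kcal/mol, two times the difference's 0.2 kcal/mol or more; the counts compare one setting with the other and give no verdict on either level.

This pair: a change of 0.6 kcal/mol in the difference, outside the 0.5 kcal/mol that covers eight pairs in ten; at M06-2X/def2-TZVP as at ωB97M-V/def2-TZVP, the lower reaction energy belongs to the methyl member.

How often such an estimate holds was counted on some computed cases of the class; for further cases it may hold less often.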